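Start at the reactant end of the path, with the open-chain compound `C[C:5](/[CH:2]=[CH:3]/c1ccc(C#N)cc1)=[N+:4]=[N-:8]`. C5 carries a methyl group, and it is bonded to C2 and to N4. N4 carries the formal plus charge, and N8, the end atom of the diazo unit, carries the formal minus charge. C2 and C3 are joined by the drawn double bond of the alkene, and C3 carries a benzene ring with a cyano group para to the chain. That ring and its cyano group look the same on both sides of the arrow. The other side is `C[C:5]1=[CH:2][C@H:3](c2ccc(C#N)cc2)[N:8]=[N:4]1`. As drawn, from left to right, this step is a 1,5-electrocyclisation of a vinyldiazo compound to a 3H-pyrazole.

Reading the two drawings atom by atom, one new bond appears: C3-N8 forms. C3-C2 and C5-N4 each drop to a single bond, and C2-C5 rises to a double bond. C3 ends up with four single bonds: to its hydrogen, to the aryl ring, to C2 and to N8. Count the hydrogens on C2 and C3: each carries one on both sides, so no hydrogen moves. N4 and N8 are joined by a drawn double bond on both sides of the arrow, and the formal charges on those two atoms are gone in the product. The product has a five-membered ring, with two of the ring atoms nitrogen.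

What I want from this drawing is a height for the climb and a place for its top. Here the level is B3LYP-D3(BJ)/def2-SVP in the gas phase, energies are told in electronic energy and a barrier is measured from the minimum at the reactant end of the path, save where something else is named. Bond orders are Wiberg bond orders in the IAO basis. Along the path the bonds change in one stage.

Where does the transition state lie? The transition state is reached at 35% of the stretch of the path in which the bonds change. How far has the bond change come there? Judged by how far the bond change has come at the transition state, 33% (under 40% early, over 60% late), the transition state is early; the per cent of the stretch says where it lies on the way, which is another measure. The bond to watch is C3-N8. 35% into the stretch of the path in which the bonds change, the electronic energy at B3LYP-D3(BJ)/def2-SVP in the gas phase stands at 22.3 kcal/mol above the minimum at the reactant end of the path; C3-N8 is 2.27 Å long (bond order 0.37). How high is the barrier of this step? The calculation arrives at a barrier that comes to 22.3 kcal/mol above the minimum at the reactant end of the path, in electronic energy at B3LYP-D3(BJ)/def2-SVP in the gas phase, with a barrier that comes to 22.7 kcal/mol above the minimum at the reactant end of the path, in electronic energy at ωB97M-V/def2-TZVP//B3LYP-D3(BJ)/def2-SVP in the gas phase right beside it.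

At which point of the stretch does C3-N8 pass the middle of its change? C3-N8 reaches half of its change at 50% of the stretch of the path in which the bonds change. Now look at C3-N8 once more. 97% into the stretch of the path in which the bonds change, the electronic energy at B3LYP-D3(BJ)/def2-SVP in the gas phase stands at 6.6 kcal/mol above the minimum at the reactant end of the path; C3-N8 is 1.57 Å long (bond order 0.92). From the point at 97% of that stretch the energy has 8.0 kcal/mol yet to fall to the minimum at the product end of the path. For the whole step, the calculation has a reaction energy that comes to -1.4 kcal/mol between the minima at the two ends of the path, in electronic energy at B3LYP-D3(BJ)/def2-SVP in the gas phase. With the geometries unchanged, a better level, ωB97M-V/def2-TZVP, gives this step a reaction energy of -12.2 kcal/mol.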